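A: Two bonds change in `C(=C1/C[N:7](CC[C@@H]1C(c1cc2c(cccc2)[nH]1)=C)C)/CO.C=C[CH2:8][Br:4]>>C=C[CH2:8][N@@+:7]1(C)CC[C@H](C(=C)c2cc3ccccc3[nH]2)/C(=C/CO)C1.[Br-:4]`: N7-C8 forms and C8-Br4 breaks. In kind, the step is a displacement of halide from an alkyl halide by a tertiary amine. In the product N7 bears four carbon substituents and a formal positive charge, and Br4 stands apart as bromide.

B: One saddle point lies between those two sides. How high is it, and does one number describe it? Which kind of energy does a quoted barrier use, and from which zero is it counted?

A: Take the bare electronic energy for a beginning. For this discussion, numbers mean gas-phase electronic energy, measured from the isolated molecules, if nothing else is said. The source of both energies and geometries is OrbMol v2, a neural network potential. The calculation puts the step at a barrier of 19.7 kcal/mol in electronic energy above the isolated molecules. The path was traced from one starting conformer.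

B: That is one kind of energy. What does free energy add, and how are the soft vibrations handled?

A: The treatment of low modes after Grimme places each vibration's entropy between that of a harmonic oscillator and that of a free rotor, the softer the vibration the closer to the rotor, while zero-point energy and enthalpy stay harmonic. In free energy (1 atm, 298 K, low modes after Grimme), the barrier from the separated molecules is 14.2 kcal/mol above its value in electronic energy. The step then carries a barrier of 33.9 kcal/mol in free energy above the isolated molecules.

B: Those two figures count from one zero. Does the calculation hold another on the reactant side?

A: Yes, the two partners bound to each other form that second zero. From there the saddle point stands at a barrier of 23.8 kcal/mol in electronic energy above the partners' complex. The electronic barrier is 4.1 kcal/mol higher from the complex of both partners than from the separated molecules.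

B: And the free energy from that second zero?

A: There this step carries a barrier of 26.1 kcal/mol in free energy above the complex of both partners. The potential approximates ωB97M-V/def2-TZVPD.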